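The bonds to make and to break all stand in one drawing: `CC(=O)O[c:6]1nc[cH:9][n:7][n:1]1.COC(=O)C[C:2]#[CH:8]>>COC(=O)C[c:2]1[cH:9]cn[c:6](OC(C)=O)[cH:8]1.[N:7]#[N:1]`. C6-C8 and C9-C2 form, and those two new bonds tie the alkyne carbons C8 and C2 onto the ring atoms C6 and C9. C6-N1 and N7-C9 break, and N1 and N7 leave the ring joined to each other as dinitrogen. The rest I can read straight off the structures. C6 carries the acetate oxygen and keeps it in the product. C2 carries the methylene group that leads to the methyl ester, while C8 and C9 each carry a hydrogen. The product ring has six members and keeps one nitrogen.

So what do I want to know before I plan around this step? How high is the saddle point? When somebody quotes me a barrier, which number is it, and how far does the quoted number move with the kind of energy? And where does the step end up?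

The step drawn here, read from left to right, is a Diels-Alder reaction of a triazine or pyridazine with an alkyne in which dinitrogen leaves in the same kinetic step. From the saddle point the path followed at this level leads down to the aromatic ring and dinitrogen and passes the bicyclic adduct's geometry without stopping at a minimum.

Now for the height. To start with, the level is ωB97M-V/def2-TZVP//B3LYP-D3(BJ)/def2-SVP in the gas phase, the energies are given in electronic energy and a barrier is counted from the separated molecules, unless something else is named. On that count the saddle point has a 22.7 kcal/mol barrier above the separated molecules, in electronic energy at ωB97M-V/def2-TZVP//B3LYP-D3(BJ)/def2-SVP in the gas phase. That is one barrier. The same saddle point carries others, each from the same structure with different bookkeeping.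

Counting zero-point energy, the saddle point has a 23.9 kcal/mol barrier above the separated molecules, in electronic energy with zero-point energy at ωB97M-V/def2-TZVP//B3LYP-D3(BJ)/def2-SVP in the gas phase. Going from electronic energy to electronic energy with zero-point energy at B3LYP-D3(BJ)/def2-SVP in the gas phase raises the barrier, counted from the separated molecules, by 1.2 kcal/mol. Enthalpy is the next kind of energy, and there the saddle point has a 23.2 kcal/mol barrier above the separated molecules, in enthalpy at ωB97M-V/def2-TZVP//B3LYP-D3(BJ)/def2-SVP in the gas phase. Going from electronic energy to enthalpy at B3LYP-D3(BJ)/def2-SVP in the gas phase moves the barrier, counted from the separated molecules, by 0.5 kcal/mol: the two values count as about the same.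

The free energy of activation is the difference in free energy between the saddle point and the starting molecules, the quantity that sets the rate of a step. Here the saddle point has a 38.4 kcal/mol barrier above the separated molecules, in free energy (harmonic, 1 atm) at ωB97M-V/def2-TZVP//B3LYP-D3(BJ)/def2-SVP in the gas phase. Going from electronic energy to free energy (harmonic, 1 atm) at B3LYP-D3(BJ)/def2-SVP in the gas phase raises the barrier, counted from the separated molecules, by 15.7 kcal/mol. Handling the low modes after Grimme gives a 38.7 kcal/mol barrier above the separated molecules, in free energy (low modes after Grimme, 1 atm) at ωB97M-V/def2-TZVP//B3LYP-D3(BJ)/def2-SVP in the gas phase. The standard state is one more choice to make, and switching it gives a 36.5 kcal/mol barrier above the separated molecules, in free energy (harmonic, 1 M) at ωB97M-V/def2-TZVP//B3LYP-D3(BJ)/def2-SVP in the gas phase. The same switch with the Grimme treatment gives a 36.8 kcal/mol barrier above the separated molecules, in free energy (low modes after Grimme, 1 M) at ωB97M-V/def2-TZVP//B3LYP-D3(BJ)/def2-SVP in the gas phase.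

When one of these barriers goes into my notebook, its kind of energy goes beside it. That leaves the end of the step.

The path shows a reaction energy that comes to -92.1 kcal/mol between the minima at the two ends of the path, in electronic energy at B3LYP-D3(BJ)/def2-SVP in the gas phase. The step has a reaction energy that comes to -96.5 kcal/mol between the minima at the two ends of the path, in electronic energy at ωB97M-V/def2-TZVP//B3LYP-D3(BJ)/def2-SVP in the gas phase.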